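In the reaction `COC[C:2](C)=[O+:5][BH-:3](C)C>>COC[C@H:2](C)[O:5][B:3](C)C`, C2 carries a methyl group and a methoxymethyl group, while B3 carries two methyl groups and H3. As drawn, from left to right, this step is a hydride shift from boron to carbon in the Lewis adduct of a borane and a carbonyl compound. On the reactant side, C2 is joined to O5 by a double bond; O5 bears a formal positive charge and is bonded to B3, which bears a formal negative charge, and the two charges cancel in a neutral adduct. On the product side, the molecule bears no formal charges. The C2-H3 bond is new and the B3-H3 bond is gone: H3 passes from B3 to C2. C2-O5 drops to a single bond. C2 then holds four different substituents, namely the former H3, the methyl group, the methoxymethyl group and O5, and it is drawn as a stereocentre of one defined configuration. B3 holds three substituents, O5 and two methyl groups, and O5 links C2 to B3 through two single bonds. One set of geometries, optimised at B3LYP-D3(BJ)/def2-SVP, serves both levels; each reaction energy is taken between the reactant and the product, each at its lowest located minimum; the comparison is of electronic energies in the gas phase. This step's reaction energy is -43.3 kcal/mol at M06-2X/def2-TZVP and -41.3 kcal/mol at ωB97M-V/def2-TZVP: a shift of +2.0 kcal/mol. For this class (253 counted steps), the median shift is +2.2 kcal/mol, with eight of ten between +1.8 kcal/mol and +2.6 kcal/mol; this step is among those counted and lies inside that span. Given a further step of the class, add 2.2 kcal/mol to the value at M06-2X/def2-TZVP, and the result estimates its reaction energy at ωB97M-V/def2-TZVP; the margin is 0.4 kcal/mol, as far as that span reaches from the median; such a margin covers the move from one level to the other and says nothing of the error left at the second. On this step: -43.3 kcal/mol plus 2.2 kcal/mol gives -41.1 kcal/mol, where ωB97M-V/def2-TZVP gives -41.3 kcal/mol; 0.2 kcal/mol apart, inside the margin.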